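Notes to self, this one Curtius step. Start at the reactant end of the path, where every bond is still as drawn in the acyl azide `O=C[C:4]1([C:8](=O)[N:9]=[N+:3]=[N-:6])CC1`. The whole step as drawn: `O=C[C:4]1([C:8](=O)[N:9]=[N+:3]=[N-:6])CC1>>[N:6]#[N:3].O=C[C:4]1([N:9]=[C:8]=O)CC1`. On the right stand `N#N`, the nitrogen molecule, and `O=C=NC1(C=O)CC1`, an isocyanate that still carries its aldehyde group. The step drawn here, read from left to right, is a Curtius rearrangement.

Go through the reactant atom by atom. The skeleton is a cyclopropane: three ring carbons, two of them plain methylenes. The third ring carbon is C4, and it has no hydrogen. Its four neighbours are the two ring methylenes, the carbon of a formyl group, and the carbonyl carbon C8. C8 also has no hydrogen; its three neighbours are C4, its carbonyl oxygen and N9. N9 is the azide nitrogen joined to C8, and it has no hydrogen either. From N9 the azide chain runs on to N3 and ends at N6, with double bonds drawn along the chain, a formal plus charge on N3 and a formal minus charge on N6.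

Now compare the two sides of the arrow. Two bonds break: C4-C8 and N9-N3. One bond forms: C4-N9. C4 therefore trades its neighbour C8 for N9, while its formyl group and both ring bonds stay as drawn. Losing N9-N3 sets N3 and N6 free as the nitrogen molecule, and N3-N6 rises to a triple bond. C8-N9 rises to a double bond, and the carbonyl oxygen stays on C8.

Neighbour count on the product side: C4 still has four, with N9 in the place of C8. N9 has two, C4 and C8. C8 has two, N9 and the oxygen. N3 and N6 have each other alone. The formal charges of the azide chain are gone from both products as drawn.

All five bond changes belong to the same step, with one saddle point on the path between the two ends. What I want from that path: how far have C4-N9, C4-C8 and N9-N3 come at the saddle point?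

Energies are electronic, at B3LYP-D3(BJ)/def2-SVP in the gas phase, counted from the minimum at the reactant end of the path; how far a bond has come means the share made of its change in Wiberg bond order between the path's two ends. The barrier comes to 40.2 kcal/mol, the reaction energy to -43.8 kcal/mol. At the saddle point C4-N9 measures 2.12 Å (bond order 0.18), C4-C8 measures 1.57 Å (bond order 0.78) and N9-N3 measures 1.80 Å (bond order 0.48). There the three forming and breaking bonds have come 35% of their way on the mean; in its class, 165 steps computed alike, the median is 35% and eight of ten lie between 33% and 36%: this step lies at that median. Of these steps the half with a reaction energy of -47.7 kcal/mol or under has its saddle points at a median of 35%, the other half at 35%: in this class the two halves do not part clearly; this step is of the less downhill half. Three classes computed alike, in the order of their median reaction energies, each with that median and with the median of how far the bonds have come at its saddle points: this step's own class, 165 steps: -47.7 kcal/mol, 35%; 97 steps of the kind a transfer of two hydrogens from an amine borane to a carbonyl group: -15.3 kcal/mol, 38%; 67 steps of the kind a [1,7]-sigmatropic hydrogen shift: -3.7 kcal/mol, 49%. With the geometries unchanged, a better level, ωB97M-V/def2-TZVP, gives this step a barrier of 31.6 kcal/mol and a reaction energy of -51.6 kcal/mol. At ωB97M-V/def2-TZVP the median reaction energy for this step's class would be about -56 kcal/mol in place of -47.7 kcal/mol.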